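In `C/[CH:6]=[CH:1]/[CH:7]=[CH:5]\[C:4](C(=O)C(F)(F)F)=[C:3]=[O:2]>>C[C@H:6]1[CH:1]=[CH:7][CH:5]=[C:4](C(=O)C(F)(F)F)[C:3]1=[O:2]`, a methyl group stands on C6, and a carbonyl group carrying a trifluoromethyl group stands on C4, the neighbour of C3. As drawn, from left to right, this step is a six-electron ring closure of a dienylketene to a cyclohexa-2,4-dienone. The reactant is an open chain of six carbons in the sequence C6, C1, C7, C5, C4, C3, with double bonds at C1-C6, C5-C7 and C3-C4, and with O2 doubly bonded to C3 as the end of a ketene unit. The product is a six-membered carbon ring made of those same atoms, with a ketone at C3. C3-C6 is the one new bond, and it closes the ring; no bond between two atoms is gone from the drawing. C4-C5 rises to a double bond, and C7-C1 rises to a double bond. C3-C4 drops to a single bond, C5-C7 drops to a single bond, and C1-C6 drops to a single bond. In the reactant C3 has two partners, C4 and O2, and in the product it has three, with C6 added. C6 has three partners in the reactant, namely C1, the methyl carbon and one hydrogen. In the product it has four different partners, C3 among them, and it is drawn as a stereocentre with a defined configuration. By reaction energy is meant the difference between the reactant and the product, each at its lowest located minimum; the energies are electronic, in the gas phase; the geometries come from B3LYP-D3(BJ)/def2-SVP and stay the same at both levels. This step's reaction energy is -17.1 kcal/mol at M06-2X/def2-TZVP and -19.6 kcal/mol at ωB97M-V/def2-TZVP; that is a shift of -2.5 kcal/mol. In this class, with 127 steps counted, the median shift is -2.3 kcal/mol and eight of ten fall between -3.1 kcal/mol and -1.8 kcal/mol; this step is among those counted and lies inside that span. For a further step in this class, the estimate of the reaction energy at ωB97M-V/def2-TZVP is the value at M06-2X/def2-TZVP less 2.3 kcal/mol; 0.8 kcal/mol is the margin, that span's farthest reach from its median; the margin tells how well the one level can stand in for the other in this class, not how accurate either is. This step by the rule: -17.1 kcal/mol less 2.3 kcal/mol comes to -19.4 kcal/mol, where ωB97M-V/def2-TZVP gives -19.6 kcal/mol; the difference, 0.2 kcal/mol, is inside the margin.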